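Start with what hangs on the chain in the drawn reaction, `C[C:6]#[N+:1][C-:2](c1c(F)c(F)c(F)c(F)c1F)[CH:5]=[CH2:9]>>C[C:6]1=[N:1][C:2](c2c(F)c(F)c(F)c(F)c2F)=[CH:5][CH2:9]1`: a methyl group sits on C6, and a pentafluorophenyl ring, five fluorines around a benzene ring, sits on C2. The step drawn here, read from left to right, is a 1,5-electrocyclisation of a C-vinyl nitrile ylide.

On the left side the molecule is an open chain, and its backbone reads C6, N1, C2, C5, C9. C6 has two partners, the methyl group and N1, and it is joined to N1 by a triple bond. N1 bears a formal plus charge. Next along, C2 bears the formal minus charge and has three partners: N1, the aryl ring and C5. The vinyl group starts at C5, which holds one hydrogen, and ends at C9, a methylene end with two hydrogens, joined to C5 by a double bond. The two chain ends, C6 and C9, have no bond between them on this side.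

On the right side the chain has closed into a five-membered ring made of C6, N1, C2, C5 and C9, and the formal charges are gone. The one new bond is C6-C9, a single bond from the methyl-bearing carbon to the methylene carbon. No pair of atoms loses its bond altogether. C6-N1 drops to a double bond, C5-C9 drops to a single bond, and C2-C5 rises to a double bond. In the product C9 is the one ring carbon with two hydrogens, and C5 is the one ring carbon with a single hydrogen.

Each reaction energy is taken between the reactant and the product, each at its lowest located minimum; the energies are electronic, in the gas phase; the geometries come from B3LYP-D3(BJ)/def2-SVP and stay the same at both levels. This step's reaction energy reads -41.8 kcal/mol at B3LYP-D3(BJ)/def2-SVP and -51.7 kcal/mol at ωB97M-V/def2-TZVP; that is a shift of -9.9 kcal/mol. For this class (99 counted steps), the same change of level shifts the reaction energy by -8.9 kcal/mol in the median, by -9.8 kcal/mol to -7.5 kcal/mol in eight of ten; among those counted, this step lies under that span. On a further step of the class, take 8.9 kcal/mol off the value at B3LYP-D3(BJ)/def2-SVP, and the result estimates that step's reaction energy at ωB97M-V/def2-TZVP, usually to within 1.4 kcal/mol, that span's farthest reach from its median; what the margin covers is the shift's spread among the counted steps, not the error of either level. Worked on this step, -41.8 kcal/mol less 8.9 kcal/mol makes -50.7 kcal/mol, where ωB97M-V/def2-TZVP gives -51.7 kcal/mol; the two values lie 1.0 kcal/mol apart, inside the margin; since the margin is the span's longer side, a step beyond the end nearer the median can still lie inside it.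

How often such an estimate holds was counted on some computed cases of the class; for further cases it may hold less often.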